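`N#C[C:4]1=[CH:8][CH:3]=[CH:9]C1.C[CH:6]=[O:5]>>C[C@H:6]1[C@@:4]2(C#N)C[C@H:9]([CH:3]=[CH:8]2)[O:5]1`

`N#C[C:4]1=[CH:8][CH:3]=[CH:9]C1.FC(F)(F)[CH:6]=[O:5]>>N#C[C@:4]12C[C@H:9]([CH:3]=[CH:8]1)[O:5][C@H:6]2C(F)(F)F`

The pair shown is made of two reactions of a single class: each time, from left to right as drawn, a hetero-Diels-Alder reaction of a diene with a heterodienophile.

The single change between the two structures is the group on C6: a methyl group in the methyl member, a trifluoromethyl group in the trifluoromethyl member. On the left-hand side of both members stands the same five-membered carbon ring, with a cyano group on C4 and the double bonds C4-C8 and C3-C9. Beside it stands an aldehyde with the double bond C6-O5, and C6 carries the varied group. On the right-hand side of both members stands one bridged bicyclic molecule. Two bonds form, C4-C6 and C9-O5, and no bond breaks outright. C4-C8, C3-C9 and C6-O5 each drop to a single bond, and C8-C3 rises to a double bond. The new six-membered ring runs through C4, C6, O5, C9, C3 and C8, and the ring methylene bridges C4 and C9. The varied group sits directly on C6, an atom whose bonds change, on both sides: on the left C6 is bonded to O5 alone among the reacting atoms, on the right to O5 and C4.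

The same structures, those optimised at B3LYP-D3(BJ)/def2-SVP, are used at both levels; gas phase and electronic energy are common to the four reaction energies; a difference of 1.0 kcal/mol or less is too close to call; above that, the lower reaction energy is the more negative or less positive one; either member's reaction energy is a difference between the separate, relaxed molecules of the two sides: right-hand side less left-hand side.

At B3LYP-D3(BJ)/def2-SVP the methyl member shows a reaction energy of -3.9 kcal/mol, the trifluoromethyl member one of -11.1 kcal/mol; the trifluoromethyl member's reaction energy is the lower of the two, by 7.2 kcal/mol.

For the reaction energy at ωB97M-V/def2-TZVP the calculation returns -8.3 kcal/mol for the methyl member and -14.2 kcal/mol for the trifluoromethyl member, so that the trifluoromethyl member lies 5.9 kcal/mol lower.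

Run the trifluoromethyl member's reaction forwards and the methyl member's backwards, on paper: the energy of that exchange is the trifluoromethyl member's reaction energy less the methyl member's.

As the level changes, the methyl member's reaction energy shifts by -4.4 kcal/mol, the trifluoromethyl member's by -3.1 kcal/mol: the difference goes from -7.2 kcal/mol to -5.9 kcal/mol, a change of 1.3 kcal/mol.

In this class, where 1,499 pairs of 1,358 reactions are counted, the median shift of a reaction energy is 1.3 kcal/mol in size, the median change of a difference 0.5 kcal/mol; eight in ten differences change by 1.3 kcal/mol or less; 1,075 pairs can be ranked at B3LYP-D3(BJ)/def2-SVP, and at ωB97M-V/def2-TZVP the ranking is unchanged in 960, reversed in 2 and lost, as too close, in 113; this pair was itself counted for the class.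

For a pair of the class that was not counted, estimate the difference at ωB97M-V/def2-TZVP by the one at B3LYP-D3(BJ)/def2-SVP; eight times out of ten the two lie within 1.3 kcal/mol; the ranking is kept in 960 of 1,075 ranked pairs; one reaction energy alone shifts by 1.3 kcal/mol in the median, at least double the 0.5 kcal/mol of a difference; the accuracy of either level is not what these counts test.

This pair's own difference changes by 1.3 kcal/mol between the two settings, within the rule's 1.3 kcal/mol; the trifluoromethyl member stays the lower member, at B3LYP-D3(BJ)/def2-SVP and at ωB97M-V/def2-TZVP.

How often such an estimate holds was counted on some computed cases of the class; for further cases it may hold less often.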